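Notes to self on the azide plus acetylene ring closure. On seeing the structures, the forecaster thought of a thermal cycloaddition that would close a five-membered ring by making two new bonds. The reaction as drawn is `N#CC[N:2]=[N+:8]=[N-:7].[CH:1]#[CH:5]>>N#CC[n:2]1[n:8][n:7][cH:5][cH:1]1`. For names: partner A is `N#CC[N:2]=[N+:8]=[N-:7]`, which bears N2, N7 and N8, and partner B is `[CH:1]#[CH:5]`, which bears C1 and C5. N2 carries the cyanomethyl group, N7 is the free end of the azide, and N8 sits between them. N2-C1 forms and N7-C5 forms, so the reacting atoms make a ring of five.

The forecaster reasoned that the cyano group, standing one carbon away from N2, would act only through the chain and would help only slightly. It reasoned that an unsubstituted alkyne would offer no polarization to work with. The barrier was therefore expected to come mainly from bending the two linear partners toward the ring shape, and the forecaster judged that this cost would remain even when counting from the complex. On the geometry, the forecaster argued that both alkyne carbons should be equivalent, so that any asymmetry would come from the azide alone. It expected the bond from the free end, N7-C5, to be the shorter of the two at the saddle point and N2-C1 the longer. The forecaster pictured forming bonds that would still be long and a ring that would still be open, and it guessed an early transition state.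

Now the calculation, geometry to begin with. The saddle point shows 2.21 Å for N2-C1 and 2.16 Å for N7-C5 at the transition state. For reference, the finished triazole has an N2-C1 distance of 1.36 Å at the product end of the path and an N7-C5 distance of 1.36 Å. A word on definitions: bond orders are Wiberg bond orders in the IAO basis and charges are IAO charges, at B3LYP-D3(BJ)/def2-SVP. By that measure, the bond order of N2-C1 at the transition state, 0.27, and that of N7-C5, 0.31, are about the same. On the progress of the bonds, on average the two forming bonds stand at 22% of their change in bond order at the transition state. On the shape of the path, the path runs in one stage.

Next the energies, and the convention for them: unless something else is named, an energy here is a free energy (low modes after Grimme, 1 atm) at ωB97M-V/def2-TZVP on geometries from B3LYP-D3(BJ)/def2-SVP in the gas phase, and a barrier is counted from the complex of the two partners. The calculation gives a barrier of 23.2 kcal/mol in free energy (low modes after Grimme, 1 atm) above the complex of the two partners at ωB97M-V/def2-TZVP//B3LYP-D3(BJ)/def2-SVP in the gas phase. Across the whole step it gives a reaction energy of -64.6 kcal/mol in free energy (low modes after Grimme, 1 atm) between the minima at the two ends of the path at ωB97M-V/def2-TZVP//B3LYP-D3(BJ)/def2-SVP in the gas phase. What does bending cost each partner? The calculation finds that the electronic distortion energy of partner B at B3LYP-D3(BJ)/def2-SVP in the gas phase, 6.1 kcal/mol, is smaller than that of partner A, 18.0 kcal/mol. Against this stands an electronic interaction energy of -11.2 kcal/mol between the two distorted partners at the transition state at B3LYP-D3(BJ)/def2-SVP in the gas phase.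

Verdicts, item by item. On the height of the climb, the blind forecast of 27.5 kcal/mol for the barrier in free energy (low modes after Grimme, 1 atm) above the complex of the two partners at ωB97M-V/def2-TZVP//B3LYP-D3(BJ)/def2-SVP in the gas phase came out 4.3 kcal/mol too high. On the bond at the substituted nitrogen, the blind forecast of 2.22 Å for N2-C1 at the transition state came out 0.01 Å too long, which counts as a hit. On the bond at the free end of the azide, the forecast of 2.15 Å for N7-C5 came out 0.01 Å too short, which counts as a hit. On the place of the saddle point along the path, the blind forecast that the transition state would be early holds: the saddle point is early.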